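`[H]/N=[C:3](/C)[O:1][C:6](=C)[O:7]C`

Student: In the ring of atoms where the bonds change in this step, what happens, and how far is the barrier corrected between two kinds of energy?

Tutor: At the saddle point the reacting atoms C3, O1, C6 and O7 form a ring of four atoms, and the step as drawn is `[H]/N=[C:3](/C)[O:1][C:6](=C)[O:7]C>>[H]/N=[C:3](/C)[O:7]C.C=[C:6]=[O:1]`. The steps of one class all share one pattern of changing bonds between the same elements; in this step a carbon-oxygen bond forms, two carbon-oxygen bonds break and a carbon-oxygen single bond becomes a double bond; the members are steps that start from one molecule, taken from two public data sets and computed anew. In the steps of one class the same bonds change and the same ones share an atom; the members have at most 10 non-hydrogen atoms.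

Take the reactant first. It is one open-chain molecule in which O1 links two carbons, C3 and C6. C3 carries a methyl group and a double bond to a nitrogen that bears one hydrogen. C6 carries a methylene end through a carbon-carbon double bond, and it also carries O7, which bears a methyl group. C3 and O7 have no bond between them in this structure.

Now the changes. C3-O7 forms, while C3-O1 and C6-O7 break. C6-O1 rises to a double bond. One molecule becomes two. In the imidate, C3 bears O7 and its methyl group in place of O1. In the ketene, C6 has double bonds to O1 and to the methylene carbon.

In this class one molecule passes through the saddle point; level, geometries and harmonic frequencies: B3LYP-D3(BJ)/def2-SVP, gas phase; both barriers count from the minimum at the reactant end of the path. The energy that vibrations keep at absolute zero, the zero-point energy, differs between starting point and saddle point: that difference is added to the electronic barrier. This step has an electronic barrier of 49.5 kcal/mol; with zero-point energy it stands at 46.6 kcal/mol: a correction of -2.9 kcal/mol. -2.7 kcal/mol is the median correction over 110 of the class's steps, and -3.4 kcal/mol to -1.6 kcal/mol holds four in five of them; the step told here lies inside that range. The rule to carry over: electronic barrier less 2.7 kcal/mol gives the barrier with zero-point energy, within 1.1 kcal/mol for at least four in five counted steps. On this step the rule predicts 46.8 kcal/mol, the calculation finds 46.6 kcal/mol, 0.2 kcal/mol away, inside the margin.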